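`C[C@:3](N)([CH2:1]O)[CH2:6][O:9]N`

Student: In this rearrangement the hydroxymethyl group and the aminooxy group seem to swap places; what does the molecule go through on the way?

Tutor: Start with the bonds that have to be made and broken. C6-C1 forms and C3-O9 forms. C3-C1 breaks and C6-O9 breaks. Now look at where these atoms sit. The reactant is `C[C@:3](N)([CH2:1]O)[CH2:6][O:9]N`. Its stereocentre C3 carries a methyl group, an amino group, the hydroxymethyl carbon C1 and the methylene carbon C6, and C6 holds the oxygen O9 of the aminooxy group. The product is `C[C@@:3](N)([O:9]N)[CH2:6][CH2:1]O`. There O9 is attached to C3 directly, and C1 is attached to C6, so the chain that ends in the hydroxyl group has one carbon atom added to it. C1 moves from C3 to C6, and O9 moves from C6 to C3. The reacting atoms C1, C3, C6 and O9 form a ring of four atoms at the transition state.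

That leaves several things open. Do the four bonds change in one go, or does the path pause somewhere? Where on the path is the top? Does any of the four bonds keep the others waiting? And how high is the top?

Two conventions are needed for what comes next. For the bonds, the bond orders are of Wiberg's kind, in the IAO basis. For the energies, the level is B3LYP-D3(BJ)/def2-SVP in the gas phase and the energies are given in electronic energy, unless something else is named; a barrier is counted from the minimum at the reactant end of the path.

On the shape of the path as a whole, the path runs in one stage. As for the position of the top, the transition state comes at 36% of the stretch of the path in which the bonds change.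

Now walk along the path and stop a little beyond that top. What to look at there is each of the two migrating atoms, C1 and O9, and its distance to the old partner and to the new one. In the calculation, 50% into the stretch of the path in which the bonds change, the electronic energy at B3LYP-D3(BJ)/def2-SVP in the gas phase stands at 61.5 kcal/mol above the minimum at the reactant end of the path; C6-C1 is 1.87 Å long (bond order 0.75), C3-O9 is 2.41 Å long (0.26), C3-C1 is 2.33 Å long (0.06), C6-O9 is 2.32 Å long (0.04).

Read the four bond orders side by side and ask which of the four bonds still has its change to make. On the sequence, along the path C6-C1 changes before C3-O9. For the two bonds that break, the same comparison with the carbon-oxygen bond at the stereocentre can be asked. Along the path C3-O9 lags behind C3-C1, and along the path C3-O9 lags behind C6-O9.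

The next place to stop is close to the product end. Keep your eye on O9 and on its distance to C3, and check what has become of the carbon chain from C6 to C1. At this place, 98% into the stretch of the path in which the bonds change, the electronic energy at B3LYP-D3(BJ)/def2-SVP in the gas phase stands at 10.4 kcal/mol above the minimum at the reactant end of the path; C6-C1 is 1.53 Å long (bond order 0.99), C3-O9 is 1.76 Å long (0.70), C3-C1 is 2.55 Å long (0.01), C6-O9 is 2.46 Å long (0.01).

What remains is your question about the height of the top. The path itself has a barrier of 77.1 kcal/mol in electronic energy above the minimum at the reactant end of the path at B3LYP-D3(BJ)/def2-SVP in the gas phase. A second energy evaluation on the same geometries yields a barrier of 83.3 kcal/mol in electronic energy above the minimum at the reactant end of the path at ωB97M-V/def2-TZVP//B3LYP-D3(BJ)/def2-SVP in the gas phase.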